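`COC(=O)C[N+:5](=[CH2:8])[O-:3].C[C:4]#[C:6]Br>>COC(=O)C[N:5]1[CH2:8][C:4](C)=[C:6](Br)[O:3]1`

`CC[N+:5](=[CH2:8])[O-:3].C[C:4]#[C:6]Br>>CC[N:5]1[CH2:8][C:4](C)=[C:6](Br)[O:3]1`

The two reactions shown share their class: either one, taken from left to right as drawn, is a 1,3-dipolar cycloaddition of a nitrone to an alkyne.

The single change between the two structures is the group on N5: a (methoxycarbonyl)methyl group in the (methoxycarbonyl)methyl member and an ethyl group in the ethyl member. On the left-hand side of each reaction stand two molecules. One is a nitrone, in which N5 carries a formal positive charge, a double bond to the methylene carbon C8 and a single bond to O3, and O3 carries a formal negative charge. The other, the same in both members, is an alkyne with a triple bond C4-C6, a methyl group on C4 and a bromine atom on C6. On the right-hand side stands one molecule without formal charges, containing a ring of five atoms in the sequence N5, C8, C4, C6, O3. Two new bonds close this ring: C8-C4 and O3-C6. C8-N5 drops to a single bond, and C4-C6 drops from a triple to a double bond; none of the bonds on the left-hand side is gone entirely. On both sides of both reactions the changed group stands directly on N5, an atom whose bonds change.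

The level B3LYP-D3(BJ)/def2-SVP and the gas phase are common to the four reaction energies; a difference of 1.0 kcal/mol or less is too close to call; above that, the lower reaction energy is the more negative or less positive one; either member's reaction energy is a difference between the separate, relaxed molecules of the two sides: right-hand side less left-hand side; the structures of reactants and products were optimised once, at B3LYP-D3(BJ)/def2-SVP, and their harmonic frequencies come from that level too; each free energy is that of ideal gases at 1 atm and 298.15 K; where two molecules become one, the free motion of two is traded for vibration in one, and the entropy so lost puts the reaction energy in free energy above the electronic one.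

Taken in electronic energy, the reaction energy is -56.4 kcal/mol in the (methoxycarbonyl)methyl member's case and -51.7 kcal/mol in the ethyl member's: a difference of 4.7 kcal/mol, and the (methoxycarbonyl)methyl member lies lower.

In free energy the (methoxycarbonyl)methyl member shows a reaction energy of -39.2 kcal/mol, the ethyl member one of -36.0 kcal/mol: the (methoxycarbonyl)methyl member is lower in reaction energy by 3.2 kcal/mol.

The difference, the ethyl member's reaction energy less the (methoxycarbonyl)methyl member's, is what a formal exchange would cost or give: the ethyl member's reaction forwards together with the (methoxycarbonyl)methyl member's backwards.

The shifts from electronic energy to free energy are +17.2 kcal/mol (the (methoxycarbonyl)methyl member) and +15.7 kcal/mol (the ethyl member): the difference goes from +4.7 kcal/mol to +3.2 kcal/mol, a change of 1.5 kcal/mol.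

In this class, where 299 pairs of 305 reactions are counted, the median shift of a reaction energy is 16.8 kcal/mol in size, the median change of a difference 0.5 kcal/mol; eight in ten differences change by 1.1 kcal/mol or less; for the 191 pairs that can be ranked in electronic energy, the ranking in free energy is the same in 175, reversed in none and too close to call in 16; this pair was itself counted.

For a pair of the class that was not counted, take the difference as it stands in electronic energy and use that value in free energy: eight pairs out of ten stay within 1.1 kcal/mol; the lower member stays the lower in 175 of 191 pairs that can be ranked; the 0.5 kcal/mol of a difference compares with 16.8 kcal/mol for a reaction energy on its own: at least double; the accuracy of the harmonic treatment is not what these counts test.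

This pair: a change of 1.5 kcal/mol in the difference, outside the 1.1 kcal/mol that covers eight pairs in ten; in electronic energy as in free energy, the lower reaction energy belongs to the (methoxycarbonyl)methyl member.

How often such an estimate holds was counted on some computed cases of the class; for further cases it may hold less often.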